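`CCc1ccc([C:8]2=[CH:7][C:1](=[O:4])[C:9](=[O:5])[N:10]2C)cc1`

The bonds to be broken are N10-C9 and C9-C1, and the bonds to be remade run along N10, C8, C7 and C1, in this reaction: `CCc1ccc([C:8]2=[CH:7][C:1](=[O:4])[C:9](=[O:5])[N:10]2C)cc1>>CCc1ccc(/[C:8]([CH:7]=[C:1]=[O:4])=[N:10]\C)cc1.[C-:9]#[O+:5]`. As drawn, from left to right, this step is a loss of carbon monoxide from a pyrrole-2,3-dione to an imidoylketene.

The starting material has a five-membered ring, and going round it the atoms are N10, C8, C7, C1 and C9, with C9 joined back to N10. N10 carries a methyl group. C8 carries a para-ethylphenyl group and is drawn with a double bond to C7, and C7 bears the one hydrogen on the ring. C1 is a ketone carbon with O4 on it. C9 is the amide carbonyl carbon with O5 on it, and its three bonded partners are N10, C1 and O5. The two carbonyl groups are adjacent in the ring.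

N10-C9 breaks and C9-C1 breaks, and these two cuts take C9 and O5 out of the ring as one unit. C9-O5, a double bond in the ring, ends as the triple bond of carbon monoxide, the second product. In the open-chain product, N10-C8 rises to a double bond, C7-C8 drops to a single bond and C1-C7 rises to a double bond. C8 now bears the para-ethylphenyl group, the imine nitrogen N10 with its methyl group, and C7. C7 still has its hydrogen, and C1 is the ketene carbon, with double bonds to C7 and O4. C1-O4 is drawn as a double bond on both sides. No hydrogen changes place, and the ethyl group and the benzene ring are drawn unchanged.

Counted from the reactant at its lowest located minimum: electronic energies, gas phase, geometries from B3LYP-D3(BJ)/def2-SVP throughout. This step's barrier reads 45.7 kcal/mol at B3LYP-D3(BJ)/def2-SVP and 43.6 kcal/mol at ωB97M-V/def2-TZVP, a move by -2.1 kcal/mol. The class's own record, 125 steps computed alike: a median move of -2.7 kcal/mol, eight of ten from -3.6 kcal/mol to -1.7 kcal/mol: this step lies inside that span. For a next step of this class computed alike: add the class's median to the barrier at B3LYP-D3(BJ)/def2-SVP and allow for 1.0 kcal/mol: in eight of ten or more of these steps the sum lay that near the barrier at ωB97M-V/def2-TZVP. For this step too the sum came within the allowance: 43.0 kcal/mol, 0.6 kcal/mol from its barrier at ωB97M-V/def2-TZVP; with nothing added the two barriers lie 2.1 kcal/mol apart; this step is itself among the 125 steps counted.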